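What does this step do to its atoms, and what margin should I keep when I carry its number over to a further step of the same class?

Start from the drawing, `C[C:4](=[CH2:2])[C:3](F)=[CH2:7].FC(F)(F)[CH:9]=[O:6]>>C[C:4]1=[C:3](F)[CH2:7][C@H:9](C(F)(F)F)[O:6][CH2:2]1`, and from the groups on or next to the reacting atoms.

The step drawn here, read from left to right, is a hetero-Diels-Alder reaction of a diene with a heterodienophile.

On the left stand two molecules. The diene `[CH2:2]=[C:4](C)[C:3](=[CH2:7])F` is a chain of four carbons, C2, C4, C3 and C7, with a methylene end at C2 and another at C7. A methyl group sits on C4 and a fluorine on C3, the two inner carbons. The partner `[O:6]=[CH:9]C(F)(F)F` is trifluoroacetaldehyde: its carbon C9 carries one hydrogen and the trifluoromethyl group, and it is double-bonded to the oxygen O6.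

On the right stands one molecule, `C[C:4]1=[C:3](F)[CH2:7][C@H:9](C(F)(F)F)[O:6][CH2:2]1`, a six-membered ring of five carbons and one oxygen. Two bonds form: C7-C9 joins one methylene end to the former aldehyde carbon, and C2-O6 joins the other methylene end to the oxygen. C3-C4 rises to a double bond, with the fluorine and the methyl group on its two carbons. C7-C3 drops to a single bond, as do C4-C2 and C9-O6. C9 is drawn as a stereocentre.

The energies are electronic, in the gas phase; the two levels differ in how the energy is computed, not in the structures: the geometries are those of B3LYP-D3(BJ)/def2-SVP; a reaction energy is the difference between the separate, relaxed molecules of the two sides. For this step the calculation gives a reaction energy of -31.2 kcal/mol at B3LYP/def2-SVP and of -36.5 kcal/mol at B3LYP-D3(BJ)/def2-SVP; that is a shift of -5.3 kcal/mol. In this class, with 648 steps counted, shifts run from -8.3 kcal/mol to -5.1 kcal/mol in eight cases of ten, with a median of -6.7 kcal/mol; this step is among those counted and lies inside that span. For a further step in this class, the estimate of the reaction energy at B3LYP-D3(BJ)/def2-SVP is the value at B3LYP/def2-SVP less 6.7 kcal/mol, usually to within 1.6 kcal/mol (how far that span reaches from its median); the margin tells how well the one level can stand in for the other in this class, not how accurate either is. Worked on this step, -31.2 kcal/mol less 6.7 kcal/mol makes -37.9 kcal/mol, against -36.5 kcal/mol at B3LYP-D3(BJ)/def2-SVP; the difference, 1.4 kcal/mol, is inside the margin.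

How often such an estimate holds was counted on some computed cases of the class; for further cases it may hold less often.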